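The reactant end of the path holds two partners, the azide `C[Si](C)(C)N=[N+]=[N-]` and the alkyne `C#CCC(=O)OC`. Drawn with labels on the reacting atoms, the step is `C[Si](C)(C)[N:8]=[N+:3]=[N-:9].COC(=O)C[C:2]#[CH:1]>>COC(=O)C[c:2]1[n:9][n:3][n:8]([Si](C)(C)C)[cH:1]1`. The step drawn here, read from left to right, is a 1,3-dipolar cycloaddition of an azide to an alkyne.

In the azide, a chain of three nitrogens runs N8, N3, N9. N8 carries the trimethylsilyl group, N3 in the middle bears a formal positive charge, and N9 at the open end of the chain bears a formal negative charge. In the alkyne, C1 and C2 are joined by a triple bond. C1 is the terminal carbon and carries a hydrogen, while C2 carries a methylene group that leads on to the methyl ester. The drawn product has a ring of five atoms, three nitrogens and two carbons. Two bonds form: N8-C1 and N9-C2. The silyl group stays on N8 and the ester side chain stays on C2, so the nitrogen with the silicon ends up next to the carbon with the hydrogen.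

The drawing alone leaves open how high the path climbs and how the two new bonds progress along it. These bonds are followed by length and bond order; the bond orders are of Wiberg's kind, in the IAO basis and the charges are IAO charges. For the energies along the way, unless something else is named, barriers are counted from the complex of the two partners and given in electronic energy, in the gas phase, at B3LYP-D3(BJ)/def2-SVP.

Take the pair N8 and C1 and the pair N9 and C2, the atoms that the drawing joins. In the calculation, at 3% of the stretch of the path in which the bonds change, the electronic energy at B3LYP-D3(BJ)/def2-SVP in the gas phase is 16.0 kcal/mol above the complex of the two partners, with N8-C1 at 2.41 Å (bond order 0.08), N9-C2 at 2.51 Å (0.07).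

Where on this stretch does the transition state lie? The transition state comes at 31% of the stretch of the path in which the bonds change. And how far have the bond changes come at that point? Judged by how far the bond changes have come at the transition state, 23% on average (under 40% early, over 60% late), the transition state is early; the per cent of the stretch says where it lies on the way, which is another measure.

How high is the saddle point? It carries a barrier of 22.2 kcal/mol in electronic energy above the complex of the two partners at B3LYP-D3(BJ)/def2-SVP in the gas phase. Beside it stands a barrier of 25.6 kcal/mol in electronic energy above the complex of the two partners at ωB97M-V/def2-TZVP//B3LYP-D3(BJ)/def2-SVP in the gas phase.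

Which of the two new bonds has come further at the transition state? N8-C1 and N9-C2 are about equally far along at the transition state. Do N8-C1 and N9-C2 change together or one after the other? Along the path N8-C1 and N9-C2 change together. The path runs in one stage.

The same two bonds, N8-C1 and N9-C2, are the ones to read next. On the computed path, at 50% of the stretch of the path in which the bonds change, the electronic energy at B3LYP-D3(BJ)/def2-SVP in the gas phase is 16.5 kcal/mol above the complex of the two partners, with N8-C1 at 1.95 Å (bond order 0.58), N9-C2 at 1.97 Å (0.58).

From the point at 50% of that stretch the energy has 79.6 kcal/mol yet to fall to the minimum at the product end of the path. The calculation gives a reaction energy of -63.1 kcal/mol in electronic energy between the minima at the two ends of the path at B3LYP-D3(BJ)/def2-SVP in the gas phase.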